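The bonds to be made and broken are read from the atom labels of the reaction `c1cc([C@H:6]([CH3:3])[O:4][CH:2]=[O:8])co1>>c1cc([CH:6]=[CH2:3])co1.[O:4]=[CH:2][OH:8]`. The step drawn here, read from left to right, is an ester pyrolysis (syn elimination of an acid from a carboxylic or carbonic ester). One bond forms, H3-O8, and two bonds break, H3-C3 and C6-O4. The left side is a single molecule, the formate ester `[CH3:3][C@H:6]([O:4][CH:2]=[O:8])c1ccoc1`, in which O4 links the formyl carbon C2 to C6. C6 is a stereocentre: it bears the methyl carbon C3, one hydrogen and a furan ring, attached through a ring carbon that has no bond to the ring oxygen. H3 is one of the three hydrogens on C3, and O8 is the carbonyl oxygen on C2. The right side is two molecules. One is `[CH2:3]=[CH:6]c1ccoc1`, a furan that carries a vinyl group, with C6 as the ring-bound carbon and C3 as the methylene end. C3-C6 rises to a double bond, and C6 is no stereocentre on this side. The other molecule is formic acid, `[O:4]=[CH:2][OH:8]`. In it O4, the bridging oxygen of the ester, is now the carbonyl oxygen, as O4-C2 rises to a double bond. O8 is now the hydroxyl oxygen bearing the former H3, as C2-O8 drops to a single bond. At the transition state the reacting atoms H3, C3, C6, O4, C2 and O8 form a ring of six atoms. Both reaction energies are taken between the separate, relaxed molecules of the two sides, the reactant side's energy being taken off the product side's; geometries, harmonic frequencies and energies are all computed at B3LYP-D3(BJ)/def2-SVP in the gas phase; throughout this class one molecule becomes two. For this step the calculation gives a reaction energy of 18.9 kcal/mol in electronic energy and of 16.2 kcal/mol with zero-point energy: its correction is -2.7 kcal/mol. Zero-point energy is what vibrations hold even at absolute zero; two molecules made from one have fewer vibrations together than the one had. Taking every class together, over 8,144 computed steps in which one molecule becomes two, none larger than 24 non-hydrogen atoms, around a median of -3.8 kcal/mol, four in five of the corrections lie from -5.0 kcal/mol to -2.4 kcal/mol; where no class is known, take 3.8 kcal/mol off the electronic reaction energy and keep a margin of 1.4 kcal/mol. The 226 steps counted for this class have their median correction at -3.0 kcal/mol, and four in five of the corrections lie between -3.5 kcal/mol and -2.4 kcal/mol; this step's own correction lies inside that range. With the class known, take 3.0 kcal/mol off a further step's electronic reaction energy to get the one with zero-point energy, with a margin of 0.6 kcal/mol, as far as that range reaches from the median; a margin here is on the correction alone, not on the reaction energy's own accuracy. Here the rule by the count of molecules yields 15.1 kcal/mol and the calculation 16.2 kcal/mol: a gap of 1.1 kcal/mol, inside that rule's margin of 1.4 kcal/mol. With the class's median instead, 18.9 kcal/mol less 3.0 kcal/mol makes 15.9 kcal/mol, 0.3 kcal/mol away from the computed 16.2 kcal/mol, inside the class's margin of 0.6 kcal/mol; here the class's rule comes nearer.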